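What happens in this step, bond by bond, and how high is its barrier?

Begin with the groups at the reacting atoms, as drawn in `COC(=O)[C:2](=[CH2:4])[CH2:8][O:6][C:7]#[N:3]>>COC(=O)[C:2]([CH2:4][N:3]=[C:7]=[O:6])=[CH2:8]`: C2 carries the methyl ester group, and C8 is a methylene carbon that carries O6, the oxygen of the cyanate group. The step drawn here, read from left to right, is a [3,3]-sigmatropic rearrangement of an allylic cyanate or thiocyanate to an isocyanate or isothiocyanate.

Take the reactant along its chain. C2 has three carbon neighbours: the ester carbon, C4 and C8. C4 is a terminal methylene carbon, doubly bonded to C2. C8 is singly bonded to C2 and to O6. O6 links C8 to C7, and C7 is triple-bonded to N3, a nitrogen that bears nothing else. The reacting atoms therefore run in an open chain from C4 through C2, C8, O6 and C7 to N3, with C4 and N3 as its two ends. C4 and C8 each carry two hydrogens and nothing else, and the ester group on C2 is the one substituent along the chain.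

Now the changes. N3-C4 forms, joining the two ends of the chain, and O6-C8 breaks. Four further bonds change order. C2-C4 drops to a single bond and C8-C2 rises to a double bond. N3-C7 drops to a double bond and C7-O6 rises to a double bond. At the saddle point these six reacting atoms form a ring.

What is new in the product is an isocyanate group on C4, bound through N3, with C7 doubly bonded to both N3 and O6, and a terminal methylene at C8, doubly bonded to C2, which keeps its ester group.

The geometries come from B3LYP-D3(BJ)/def2-SVP; the barriers, electronic energies in the gas phase, count from the reactant at its lowest located minimum. 15.3 kcal/mol at B3LYP-D3(BJ)/def2-SVP, 13.2 kcal/mol at B3LYP-D3(BJ)/def2-TZVP: this step's barrier moves by -2.1 kcal/mol between the two. Eight of ten of the 165 steps of its class computed alike show a move between -2.6 kcal/mol and -0.8 kcal/mol, with a median of -2.1 kcal/mol: this step lies inside that span. A next step of this class computed alike: its barrier at B3LYP-D3(BJ)/def2-SVP plus the class's median, give or take 1.3 kcal/mol, is what to expect at B3LYP-D3(BJ)/def2-TZVP: it held in eight of ten or more of these steps. For this step too the sum came within the allowance: 13.2 kcal/mol, 0.0 kcal/mol from its barrier at B3LYP-D3(BJ)/def2-TZVP; taken as it is, the barrier at B3LYP-D3(BJ)/def2-SVP misses that at B3LYP-D3(BJ)/def2-TZVP by 2.1 kcal/mol; this step is one of the 165 steps counted.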